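Start with the drawing and the groups at its reacting atoms: `COC(=O)[CH2:9][C:4](C)(C)[Se@:3](C)=[O:1]>>COC(=O)[CH:9]=[C:4](C)C.C[Se:3][OH:1]`. As drawn, from left to right, this step is a selenoxide syn elimination.

The left side is one molecule, `COC(=O)[CH2:9][C:4](C)(C)[Se@:3](C)=[O:1]`, a methyl ester whose carbonyl carbon is joined to C9. C9 carries H9, one further hydrogen and C4. C4 carries two methyl groups and Se3. Se3 carries a methyl group and O1, and the drawing fixes the configuration at Se3. The right side has two molecules. `COC(=O)[CH:9]=[C:4](C)C` is an unsaturated methyl ester with two methyl groups on the alkene carbon C4. `C[Se:3][OH:1]` is a small selenium compound: Se3 with its methyl group, bound to O1, and O1 bound to the former H9.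

One bond forms and two break. New on the product side is H9-O1. Gone are H9-C9 and C4-Se3. H9 passes from C9 to O1, and Se3 leaves C4. C9-C4 rises to a double bond. The selenium-oxygen bond is drawn double in the reactant and single in the product.

One set of geometries, optimised at B3LYP-D3(BJ)/def2-SVP, serves both levels; each reaction energy is taken between the separate, relaxed molecules of the two sides; the energies are electronic, in the gas phase. This step's reaction energy reads -11.2 kcal/mol at B3LYP/def2-SVP and -0.9 kcal/mol at B3LYP-D3(BJ)/def2-SVP; that is a shift of +10.3 kcal/mol. Over 151 counted steps of this class, shifts run from +6.7 kcal/mol to +11.8 kcal/mol in eight cases of ten, with a median of +9.7 kcal/mol; this step is not among those counted; it lies inside that span. With a further step of this class in hand, the estimate of the reaction energy at B3LYP-D3(BJ)/def2-SVP is the value at B3LYP/def2-SVP plus 9.7 kcal/mol, with a margin of 3.0 kcal/mol (how far that span reaches from its median); it is the shift's spread that the margin measures: how near either level comes to the true value is another matter. Applied to this step, the rule turns -11.2 kcal/mol into -1.5 kcal/mol (plus 9.7 kcal/mol); the value computed at B3LYP-D3(BJ)/def2-SVP is -0.9 kcal/mol, 0.6 kcal/mol away, inside the margin; without the median shift the two values lie 10.3 kcal/mol apart.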